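`O=[C:2]=[CH:4]Br.C1C[CH:1]=[CH:9]1`

The bonds C4-C1 and C2-C9 have to be made in `O=[C:2]=[CH:4]Br.C1C[CH:1]=[CH:9]1>>O=[C:2]1[C@H:4](Br)[C@@H:1]2CC[C@H:9]12`: what stands on each side of this step, and what becomes of C4-C2 and C9-C1? The step drawn here, read from left to right, is a [2+2] cycloaddition of a ketene with an alkene to a cyclobutanone. On the left stand two molecules. `O=[C:2]=[CH:4]Br` is the ketene: C2 is double-bonded to oxygen and to C4, and C4 bears hydrogen and bromine. `[CH:1]1=[CH:9]CC1` is cyclobutene, a four-membered ring with the double bond C9-C1 and two methylene carbons. On the right stands one molecule, `O=[C:2]1[C@H:9]2CC[C@H:1]2[C@H:4]1Br`, with two four-membered rings that share C1-C9. C4-C2 drops to a single bond, and C9-C1 drops to a single bond. The new ring runs C2, C4, C1, C9, with C2 as its carbonyl carbon. Bromine and hydrogen sit on C4; C1 and C9 each bear one hydrogen and a methylene carbon of the old ring. C4, C1 and C9 are drawn as stereocentres. Reaction energies are differences between the separate, relaxed molecules of the two sides; all energies are electronic energies in the gas phase; both levels are run on one set of geometries, from B3LYP-D3(BJ)/def2-SVP. This step's reaction energy reads -38.6 kcal/mol at B3LYP-D3(BJ)/def2-SVP and -32.8 kcal/mol at B3LYP-D3(BJ)/def2-TZVP: a shift of +5.8 kcal/mol. Among the 85 steps counted for this class, the median shift is +6.3 kcal/mol and eight of ten fall between +5.6 kcal/mol and +7.1 kcal/mol; among those counted, this step lies inside that span. Given a further step of the class, the reaction energy at B3LYP-D3(BJ)/def2-TZVP is estimated as the one at B3LYP-D3(BJ)/def2-SVP plus 6.3 kcal/mol, usually to within 0.8 kcal/mol, as far as that span reaches from the median; it is the shift's spread that the margin measures: how near either level comes to the true value is another matter. On this step: -38.6 kcal/mol plus 6.3 kcal/mol gives -32.3 kcal/mol, against -32.8 kcal/mol at B3LYP-D3(BJ)/def2-TZVP, a gap of 0.5 kcal/mol, inside the margin.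

How often such an estimate holds was counted on some computed cases of the class; for further cases it may hold less often.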